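Reading `N#CC[N:5]=[N+:7]=[N-:6].CCOC(=O)[C:4]#[CH:8]>>CCOC(=O)[c:4]1[n:5](CC#N)[n:7][n:6][cH:8]1`, the two bonds to make are N5-C4 and N6-C8. As drawn, from left to right, this step is a 1,3-dipolar cycloaddition of an azide to an alkyne.

The azide is `N#CC[N:5]=[N+:7]=[N-:6]`: a chain of three nitrogens, N5, N7 and N6, with N5 at the end that carries a cyanomethyl group, a methylene bearing the cyano group. N7, in the middle, has a formal plus charge, and N6, the free end, has a formal minus charge. The alkyne is `[CH:8]#[C:4]C(=O)OCC`: C4 carries the ethyl ester group through its carbonyl carbon, and C8 is the alkyne end, with one hydrogen on it. The product is `CCOC(=O)[c:4]1[cH:8][n:6][n:7][n:5]1CC#N`, a single molecule with a five-membered triazole ring made up of C4, N5, N7, N6 and C8. No atom pair bonded in the reactants comes apart in the product. The triple bond between C4 and C8 in the alkyne becomes a ring bond in the product. The formal charges on N7 and N6 are absent from the product as drawn. The ester group on C4 and the cyanomethyl group on N5 stand on adjacent ring atoms.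

The energies are electronic, in the gas phase; each reaction energy is taken between the separate, relaxed molecules of the two sides; both levels are run on one set of geometries, from B3LYP-D3(BJ)/def2-SVP. For this step the calculation gives a reaction energy of -75.4 kcal/mol at B3LYP/def2-SVP and of -81.8 kcal/mol at B3LYP-D3(BJ)/def2-SVP: a shift of -6.4 kcal/mol. Within the class, over 427 counted steps, the shift has its median at -6.7 kcal/mol; -8.2 kcal/mol to -5.3 kcal/mol holds eight of ten; this step is among those counted and lies inside that span. On a further step of the class, its reaction energy at B3LYP/def2-SVP less 6.7 kcal/mol stands for the one at B3LYP-D3(BJ)/def2-SVP, give or take 1.5 kcal/mol, as far as that span reaches from the median; the margin is on the shift between the two levels alone, not on how accurate either level is. Worked on this step, -75.4 kcal/mol less 6.7 kcal/mol makes -82.1 kcal/mol; the value computed at B3LYP-D3(BJ)/def2-SVP is -81.8 kcal/mol, 0.3 kcal/mol away, inside the margin.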